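How high is the barrier for `C/[N+:10]([CH2-:7])=[CH:3]/[C:6](C)=[O:4].CC(=O)N[CH:8]=[CH2:2]>>CC(=O)N[C@@H:8]1[CH2:7][N:10](C)[C@H:3]([C:6](C)=[O:4])[CH2:2]1`, and what does its transition state look like?

The forecaster reasoned that the acetyl group on C3 should pull electron density away. The forecaster took that to make C3 the electrophilic end of its molecule and to leave the bare methylene C7 as the more nucleophilic end, but this is probably the wrong way round, since the acetyl group stabilises negative charge on C3 and leaves C7 iminium-like.

The step drawn here, read from left to right, is a 1,3-dipolar cycloaddition of an azomethine ylide to an alkene.

Partner A is `[CH2-:7]/[N+:10](C)=[CH:3]\[C:6](C)=[O:4]`, which bears C3, O4, C6, C7 and N10, and partner B is `[CH2:2]=[CH:8]NC(C)=O`, which bears C2 and C8.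

Let us read the drawing slowly before going on. Two bonds form, C3-C2 and C7-C8. The product as drawn holds a five-membered ring. Partner A keeps its acetyl group, and partner B keeps its acetamido group on C8.

Now back to the forecaster, who looked next at partner B. The forecaster argued that the amide nitrogen on C8 should push density onto C2. C2 would then be the nucleophilic carbon and C8 the electron-poorer one. From this and its earlier premise about C3, the forecaster inferred that the best orbital match would pair C2 with C3. The forecaster thought that C7 and C8 were the less complementary pair of ends. It expected C3-C2 to be fairly short at the transition state and C7-C8 to be still long. The forecaster concluded that the overall geometry would sit closer to the reactants than to the ring, and that the transition state would be early. The forecaster judged the height of the barrier from the ketone acceptor on partner A, which should stabilise that partner.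

With those expectations written down, we can open the calculation. The path runs in one stage.

Take the bond between C3 and C2 to begin with. In the ring the calculation arrives at C3-C2 measuring 1.54 Å at the product end of the path. The optimised saddle point has C3-C2 measuring 2.40 Å at the transition state. The forecast of 2.20 Å for C3-C2 was 0.20 Å too short.

Now the other new bond, where the ring holds C7-C8 measuring 1.57 Å at the product end of the path. The saddle point has C7-C8 measuring 2.17 Å at the transition state. The forecast of 2.60 Å for C7-C8 was 0.43 Å too long.

Lengths are one way to look at a bond, and electron counts are another. By bond order is meant the Wiberg bond order in the IAO basis, by charge the IAO charge, at B3LYP-D3(BJ)/def2-SVP. The two new bonds stand at a C3-C2 bond order of 0.28 at the transition state and a C7-C8 bond order of 0.40. C3-C2 has covered 29% of the way to its product bond order, and C7-C8 has covered 42% of the way to its product bond order.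

The old bonds deserve a glance as well. In the ring, C2-C8 and C3-N10 drop to single bonds. The computed structure has a C2-C8 bond order of 1.48. Inside partner A we can read a C7-N10 bond order of 1.30, a C3-C6 bond order of 1.15 and a C6-O4 bond order of 1.66.

Now put the forming bonds side by side once more. On average the two forming bonds stand at 35% of their change in bond order, and the computed structure shows a synchronicity of 0.81 at the transition state. The blind forecast that the transition state would be early holds: this is an early transition state.

Some charge moves between the molecules on the way there. Partner A has given up 0.05 e of charge at the transition state, and partner B has taken up 0.05 e of charge at the transition state. For the frontier orbitals, the gap from the HOMO of partner A to the LUMO of partner B at B3LYP-D3(BJ)/def2-SVP, 4.9 eV, and the gap from the HOMO of partner B to the LUMO of partner A at B3LYP-D3(BJ)/def2-SVP, 5.0 eV, are about the same.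

That leaves the height you asked about, and here we need to fix our terms. Energies are given in electronic energy at PBE0-D3(BJ)/def2-TZVP//B3LYP-D3(BJ)/def2-SVP in the gas phase and a barrier is counted from the complex of the two partners, unless something else is named.

It helps to look at what the two partners pay and what they receive at the saddle point. The calculation puts the cost for the first partner at 14.0 kcal/mol of electronic energy to distort partner A into its transition-state shape at B3LYP-D3(BJ)/def2-SVP in the gas phase. Next comes 10.9 kcal/mol of electronic energy to distort partner B into its transition-state shape at B3LYP-D3(BJ)/def2-SVP in the gas phase. On the other side of the ledger stands an electronic interaction energy of -23.4 kcal/mol between the two distorted partners at the transition state at B3LYP-D3(BJ)/def2-SVP in the gas phase.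

For the step as a whole, from one end to the other, the computed figure is a reaction energy of -39.7 kcal/mol in electronic energy between the minima at the two ends of the path at PBE0-D3(BJ)/def2-TZVP//B3LYP-D3(BJ)/def2-SVP in the gas phase.

Finally, your question itself: the step has to pass a 14.7 kcal/mol barrier in electronic energy above the complex of the two partners at PBE0-D3(BJ)/def2-TZVP//B3LYP-D3(BJ)/def2-SVP in the gas phase. The blind forecast of 13.0 kcal/mol for the barrier in electronic energy above the complex of the two partners at PBE0-D3(BJ)/def2-TZVP//B3LYP-D3(BJ)/def2-SVP in the gas phase was 1.7 kcal/mol too low, which counts as a hit.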